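`C=C[N:7]=[N+:1]=[N-:4].C[C:3](C1CCCC1)=[CH2:2]`

In the azide chain N7, N1 and N4, N7 carries a vinyl group, N1 bears the formal positive charge and N4 the formal negative charge. N7 has two neighbours, N1 and the vinyl carbon, while N4 is a chain end bonded to N1 alone. The alkene has a methylene end at C2, and its other carbon, C3, carries a methyl group and a cyclopentyl ring. The step as drawn is `C=C[N:7]=[N+:1]=[N-:4].C[C:3](C1CCCC1)=[CH2:2]>>C=C[N:7]1[N:1]=[N:4][CH2:2][C@:3]1(C)C1CCCC1`. As drawn, from left to right, this step is a 1,3-dipolar cycloaddition of an azide to an alkene. Two bonds form, N7-C3 and N4-C2, and they close a ring of five atoms: N7, N1, N4, C2 and C3. The nitrogen with the vinyl group thus meets the carbon with the methyl group and the cyclopentyl ring, and the unsubstituted chain end meets the methylene end. C3-C2 drops to a single bond, and N7-N1 drops to a single bond as well. In the drawn product N1 is joined to N4 by a double bond, the formal charges are gone, and C3 is a stereocentre bearing the methyl group and the cyclopentyl ring. What the drawing leaves open is the energy of this change and the place of its transition state on the path.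

Here the level is B3LYP-D3(BJ)/def2-SVP in the gas phase, energies are told in electronic energy and a barrier is measured from the complex of the two partners, save where something else is named. By bond order is meant the Wiberg bond order in the IAO basis. The atoms to look at are N7 with C3 and N4 with C2. 24% of the way along the stretch of the path in which the bonds change, the electronic energy at B3LYP-D3(BJ)/def2-SVP in the gas phase lies 15.1 kcal/mol above the complex of the two partners; N7-C3 measures 2.37 Å (bond order 0.14), N4-C2 measures 2.33 Å (0.19). Where does the transition state lie? The transition state is reached at 40% of the stretch of the path in which the bonds change. How high is the barrier there? The calculation finds a barrier of 17.1 kcal/mol at B3LYP-D3(BJ)/def2-SVP in the gas phase, in electronic energy, above the complex of the two partners. Beside it stands a barrier of 22.7 kcal/mol at ωB97M-V/def2-TZVP//B3LYP-D3(BJ)/def2-SVP in the gas phase, in electronic energy, above the complex of the two partners. How far have the two forming bonds come at that point? Early or late is judged here by the bond orders: on average the two forming bonds have come 33% of their way at the transition state (early under 40%, late over 60%), which makes it early; the place on the way, in per cent of the stretch, is a second measure. The path has a single stage.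

Beyond the transition state, N7-C3 and N4-C2 remain the bonds to look at. 75% of the way along the stretch of the path in which the bonds change, the electronic energy at B3LYP-D3(BJ)/def2-SVP in the gas phase lies 3.1 kcal/mol above the complex of the two partners; N7-C3 measures 1.93 Å (bond order 0.63), N4-C2 measures 1.67 Å (0.85). The path goes on beyond the point at 75% of that stretch: the energy there is still 27.5 kcal/mol above the minimum at the product end of the path. The step has a reaction energy of -24.4 kcal/mol at B3LYP-D3(BJ)/def2-SVP in the gas phase, in electronic energy, between the minima at the two ends of the path.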